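How far does the barrier of this ring closure depend on the kind of calculation, and what do I allow for on a next step of the same sort?

Let us begin with the reaction as drawn, `[H]/[N:5]=[CH:9]/[C:1](C)=[C:6]=C>>C=[C:6]1[NH:5][CH:9]=[C:1]1C`, and with the groups that sit on its reacting atoms. The steps of its class are taken from two public data sets and computed anew: those in which the same pattern of bonds between the same elements forms, breaks and changes in order.

Take the reactant along its chain, one atom at a time. N5 is an imine nitrogen: it carries one hydrogen and is double-bonded to C9. C9 carries one hydrogen and is joined by a single bond to C1. C1 carries a methyl group and is double-bonded to C6. C6 carries no hydrogen: it is the central carbon of an allene unit, with C1 on one side and a methylene end on the other. The molecule is therefore an imine and an allene joined through C1-C9.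

Now look at the two ends of the stretch N5, C9, C1, C6. The nitrogen at one end and the central allene carbon at the other are the pair that becomes bonded, and the whole step happens within one molecule. N5-C6 forms. C1-C6 drops to a single bond, C9-N5 drops to a single bond, and C1-C9 rises to a double bond. Every hydrogen stays on its atom, as does the methyl group on C1. At the saddle point the reacting atoms form a ring of four atoms.

What is new in the product is a ring of four atoms, closed by the bond between nitrogen and carbon, with the methylene end standing outside the ring on C6.

Electronic energies in the gas phase, barriers from the minimum at the reactant end of the path; both levels on geometries from B3LYP-D3(BJ)/def2-SVP. The barrier of this step: 36.9 kcal/mol at M06-2X/def2-TZVP; 35.7 kcal/mol at ωB97M-V/def2-TZVP; the move, -1.2 kcal/mol. Among the 261 steps of its class computed alike the median move is -1.6 kcal/mol; between -2.2 kcal/mol and -1.2 kcal/mol lie eight of ten: this step lies at the upper edge of that span. What to allow for on a next step of this class computed alike: 0.6 kcal/mol around the barrier at M06-2X/def2-TZVP with the class's median added, as in eight of ten or more of these steps. On this step itself 36.9 kcal/mol with the median added gives 35.3 kcal/mol, 0.4 kcal/mol from the 35.7 kcal/mol at ωB97M-V/def2-TZVP: within that allowance; without the median added the miss is 1.2 kcal/mol; this step is one of the 261 steps counted.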